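We begin with what the drawing gives us. Here is the trimethylsilyl member as a whole: `O=[C:9]=[C:8](Cl)Cl.C[Si](C)(C)[C:4]#[C:7]C(F)(F)F>>C[Si](C)(C)[C:4]1=[C:7](C(F)(F)F)[C:9](=O)[C:8]1(Cl)Cl`. C4 carries the trimethylsilyl group, and C7 beside it carries a trifluoromethyl group. On the other partner, C8 holds two chlorines and C9 holds the oxygen. The dimethoxymethyl member swaps one group: `COC(OC)[C:4]#[C:7]C(F)(F)F` has dimethoxymethyl on C4, and its product is `COC(OC)[C:4]1=[C:7](C(F)(F)F)[C:9](=O)[C:8]1(Cl)Cl`. Two bonds form in each member, C8-C4 and C9-C7. Each product as drawn holds a four-membered ring. The group we changed sits directly on C4, an atom that gains a bond, and next to C7, which gains a bond as well.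

So we have two questions on the board. What does this exchange do to the barrier? And what does it do at the reacting atoms in the transition state?

We take the energy question now. Unless something else is named, an energy here is an electronic energy at ωB97M-V/def2-TZVP on geometries from B3LYP-D3(BJ)/def2-SVP in the gas phase and a barrier is counted from the complex of the two partners. With that agreed, from the trimethylsilyl member to the dimethoxymethyl member the barrier in electronic energy above the complex of the two partners at ωB97M-V/def2-TZVP//B3LYP-D3(BJ)/def2-SVP in the gas phase goes up by 4.0 kcal/mol, from 20.7 kcal/mol to 24.7 kcal/mol.

Now we look inside each transition state, and we need our conventions for that: the charges are IAO charges and the bond orders are of Wiberg's kind, in the IAO basis, at B3LYP-D3(BJ)/def2-SVP. The exchange was made at C4, so we start with the new bond that ends on that atom, C8-C4. What charge sits at its two ends? At C4, the charge on C4 at the transition state of the trimethylsilyl member, -0.16 e, is more negative than that at the transition state of the dimethoxymethyl member, 0.09 e. At the other end, the charge on C8 at the transition state of the dimethoxymethyl member, -0.18 e, is more positive than that at the transition state of the trimethylsilyl member, -0.21 e.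

Then we turn to C9-C7. How does it stand against C8-C4 in each member? C9-C7 is further along than C8-C4 at the transition state of the trimethylsilyl member, and C9-C7 is further along than C8-C4 at the transition state of the dimethoxymethyl member. Setting the members side by side, the two members are about the same in the share of its change in bond order that C8-C4 has made, the share of its change in bond order that C9-C7 has made, the charge on C9 and the charge on C7, all at the transition state. Where on the path do these structures lie? The transition state is early in both members.

Where does the step end? The reaction energy in electronic energy between the minima at the two ends of the path at ωB97M-V/def2-TZVP//B3LYP-D3(BJ)/def2-SVP in the gas phase for the dimethoxymethyl member, -52.4 kcal/mol, is lower than that for the trimethylsilyl member, -46.5 kcal/mol.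

We return to the barriers for a final comparison. The calculation also has a barrier for the trimethylsilyl member of 17.9 kcal/mol in electronic energy above the complex of the two partners at B3LYP-D3(BJ)/def2-SVP in the gas phase. Beside it on the board stands a barrier for the dimethoxymethyl member of 20.7 kcal/mol in electronic energy above the complex of the two partners at B3LYP-D3(BJ)/def2-SVP in the gas phase.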